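Can you walk me along this step, from one end of the path to the other: `O=C1CC[N+:9](=[CH2:4])[N-:8]1.OC[C:5]#[CH:7]>>O=C1CC[N:9]2[CH2:4][C:5](CO)=[CH:7][N:8]12`?

Start with the bonds that have to be made. C4-C5 forms and N8-C7 forms, and these two are the new bonds of the step. As drawn, no bond is lost altogether, yet two bonds change their drawn order. C4-N9 drops to a single bond. C5-C7 is drawn triple on the left and double on the right.

Now take each partner by itself. On the left stands `O=C1CC[N+:9](=[CH2:4])[N-:8]1`. Its ring has five atoms: the carbonyl carbon, two methylene carbons and two nitrogens. N9 carries the formal positive charge and holds the methylene end C4 outside the ring. N8 carries the formal negative charge and is bonded to the carbonyl carbon. The atoms that take up new bonds in this partner are therefore C4 and N8, with N9 between them.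

The other partner is `OC[C:5]#[CH:7]`. C7 is the terminal carbon with its one hydrogen, and C5 is the inner carbon that bears the hydroxymethyl group. In the drawn result C4 is bonded to C5 and N8 to C7, so the hydroxymethyl group stands on the carbon next to C4, and C7 keeps its hydrogen. The product `O=C1CCN2CC(CO)=CN12` has two five-membered rings that share the nitrogen-nitrogen bond.

As drawn, from left to right, this step is a 1,3-dipolar cycloaddition of an azomethine imine to an alkyne.

Now we can follow it along the path. The setting, unless another is named: electronic energy, B3LYP-D3(BJ)/def2-SVP, the gas phase, with a barrier measured from the complex of the two partners. The bond orders are of Wiberg's kind, in the IAO basis. Along the path the bonds change in one stage.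

C4-C5 and N8-C7 are the two distances to watch. 26% into the stretch of the path in which the bonds change, the electronic energy at B3LYP-D3(BJ)/def2-SVP in the gas phase stands at 13.8 kcal/mol above the complex of the two partners; C4-C5 is 2.43 Å long (bond order 0.16), N8-C7 is 2.35 Å long (0.16).

Where does the transition state lie? The transition state is reached at 39% of the stretch of the path in which the bonds change.

What do C4-C5 and N8-C7 look like there? 39% into the stretch of the path in which the bonds change, the electronic energy at B3LYP-D3(BJ)/def2-SVP in the gas phase stands at 15.7 kcal/mol above the complex of the two partners; C4-C5 is 2.23 Å long (bond order 0.32), N8-C7 is 2.22 Å long (0.28).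

How far have the two forming bonds come at that point? The two forming bonds have made 28% of their change in bond order at the transition state, on average: by that measure (under 40% early, over 60% late) it is early; where it lies on the way, in per cent of the stretch, is another measure.

How high is the barrier? The climb comes out as a 15.7 kcal/mol barrier at B3LYP-D3(BJ)/def2-SVP in the gas phase, in electronic energy, above the complex of the two partners. Beside it stands a 16.8 kcal/mol barrier at ωB97M-V/def2-TZVP//B3LYP-D3(BJ)/def2-SVP in the gas phase, in electronic energy, above the complex of the two partners.

Keep going toward the product side and look at C4-C5 and N8-C7 once more. 76% into the stretch of the path in which the bonds change, the electronic energy at B3LYP-D3(BJ)/def2-SVP in the gas phase stands at 10.5 kcal/mol below the complex of the two partners; C4-C5 is 1.70 Å long (bond order 0.86), N8-C7 is 1.81 Å long (0.77).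

From the point at 76% of that stretch the energy has 40.9 kcal/mol yet to fall to the minimum at the product end of the path. The whole step comes out with a -51.4 kcal/mol reaction energy at B3LYP-D3(BJ)/def2-SVP in the gas phase, in electronic energy, between the minima at the two ends of the path.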